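At the reactant end of the path stands `CS[C:5](=[S:3])[O:8][c:4]1ccc(-c2ccccn2)cc1`, and the step as drawn is `CS[C:5](=[S:3])[O:8][c:4]1ccc(-c2ccccn2)cc1>>CS[C:5]([S:3][c:4]1ccc(-c2ccccn2)cc1)=[O:8]`. The step drawn here, read from left to right, is a 1,3 shift of an aryl group from oxygen to sulfur in O-aryl thiono compounds. In the reactant, a methylthio group is bonded to C5, C5 carries a double bond to S3, and a single bond joins C5 to O8. O8 is in turn bonded to C4, a carbon of a benzene ring. The ring position opposite C4 bears a pyridine ring, attached through the carbon next to its nitrogen. The aryl group thus hangs on oxygen, and S3 is bonded to C5 alone.

In the product, the same aryl group is bonded through C4 to S3, and O8 is the atom doubly bonded to C5. Comparing the two drawings, C4-S3 forms and C4-O8 breaks. O8-C5 rises to a double bond, and C5-S3 drops to a single bond. The methylthio group and both rings carry no drawn change. The sulfur of the methylthio group stays bonded to C5 on both sides. S3 and O8 are attached to C5 on both sides of the drawing, so the aryl group moves between two atoms held by the same carbon. C4 is the ring carbon at which the exchange takes place: it gives up O8 and takes on S3.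

For the path that comes next, unless something else is named, barriers are counted from the minimum at the reactant end of the path and given in electronic energy, in the gas phase, at B3LYP-D3(BJ)/def2-SVP. For the bonds, the charges are IAO charges and the bond orders are of Wiberg's kind, in the IAO basis. The path has a single stage. Where, then, does the transition state lie on that path? The transition state lies at 48% of the stretch of the path in which the bonds change. The atom to look at there is C4, with its bonds to S3 and O8: 48% into the stretch of the path in which the bonds change, the electronic energy at B3LYP-D3(BJ)/def2-SVP in the gas phase stands at 39.8 kcal/mol above the minimum at the reactant end of the path; C4-S3 is 2.30 Å long (bond order 0.53), C4-O8 is 1.86 Å long (0.43). How high is the barrier to this saddle point? The calculation finds a barrier that comes to 39.8 kcal/mol above the minimum at the reactant end of the path, in electronic energy at B3LYP-D3(BJ)/def2-SVP in the gas phase. Beside it stands a barrier that comes to 41.4 kcal/mol above the minimum at the reactant end of the path, in electronic energy at ωB97M-V/def2-TZVP//B3LYP-D3(BJ)/def2-SVP in the gas phase. Is the transition state early, central or late, judged by the bonds that change? At the transition state the two forming and breaking bonds stand, on average, at 53% of their change in bond order; under 40% counts as early and over 60% as late, so it is central; the per cent of the stretch measures something else, the place on the way.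

The same two bonds at C4 are the ones to look at next: 100% into the stretch of the path in which the bonds change, the electronic energy at B3LYP-D3(BJ)/def2-SVP in the gas phase stands at 10.5 kcal/mol above the minimum at the reactant end of the path; C4-S3 is 1.96 Å long (bond order 0.95), C4-O8 is 2.30 Å long (0.03). At 100% of that stretch the path is not yet at its end: the energy there lies 23.9 kcal/mol above the minimum at the product end of the path. The calculation puts a -13.4 kcal/mol reaction energy between the minima at the two ends of the path, in electronic energy at B3LYP-D3(BJ)/def2-SVP in the gas phase.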